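The bonds to make and the bonds to give up, each by its atom labels, come straight from the drawn reaction: `CC[C:6](C)=[N+:8]=[N-:4].O=[N+]([O-])[CH:2]=[CH2:9]>>CC[C@:6]1(C)[N:8]=[N:4][CH2:9][C@@H:2]1[N+](=O)[O-]`. The step drawn here, read from left to right, is a 1,3-dipolar cycloaddition of a diazo compound to an alkene.

Two bonds have to be made, C6-C2 and N4-C9. No bond is drawn as breaking outright, and no atom leaves either molecule. C6-N8 drops to a single bond, and C2-C9 drops to a single bond. N8-N4 is drawn as a double bond on both sides of the arrow.

The left-hand molecule is the diazo compound `CC[C:6](C)=[N+:8]=[N-:4]`. C6 is the carbon of the diazo group; it carries a methyl group and an ethyl group and has no hydrogen. C6 is double-bonded to N8, which bears the formal plus charge, and N4, the terminal nitrogen, bears the formal minus charge. The other molecule is the alkene `[CH2:9]=[CH:2][N+](=O)[O-]`. C2 carries the nitro group and one hydrogen, and C9 is the methylene end with its two hydrogens. C6-C2 joins the two carbons that carry substituents, and N4-C9 joins the terminal nitrogen to the methylene end.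

The product `CC[C@:6]1(C)[N:8]=[N:4][CH2:9][C@@H:2]1[N+](=O)[O-]` is a five-membered ring in which the diazo compound supplies C6, N8 and N4, and the alkene supplies C2 and C9. N8 and N4 now carry no formal charge. C6 now bears the methyl group, the ethyl group, N8 and C2, and C2 bears the nitro group, one hydrogen, C6 and C9. Both C6 and C2 are drawn as stereocentres.

The geometries come from B3LYP-D3(BJ)/def2-SVP; the barriers, electronic energies in the gas phase, count from the complex of the two partners. The barriers here count from the complex to which the two molecules first bind: at B3LYP-D3(BJ)/def2-SVP it lies 10.8 kcal/mol below them, and from them the barrier would read -1.0 kcal/mol, a negative number. The depth of the complex is no sharp number here: in a double-zeta basis close partners borrow each other's basis functions, and that lowers both the complex and the transition state by a few kcal/mol against the separated molecules. Between B3LYP-D3(BJ)/def2-SVP and B3LYP-D3(BJ)/def2-TZVP this step's barrier moves by +0.5 kcal/mol: from 9.8 kcal/mol to 10.3 kcal/mol. For that change the class's median is +1.0 kcal/mol over 674 steps computed alike; eight of ten lie between +0.4 kcal/mol and +1.7 kcal/mol; this step lies inside that span. For a next step of this class computed alike: add the class's median to the barrier at B3LYP-D3(BJ)/def2-SVP and allow for 0.7 kcal/mol: in eight of ten or more of these steps the sum lay that near the barrier at B3LYP-D3(BJ)/def2-TZVP. For this step too the sum came within the allowance: 10.8 kcal/mol, 0.5 kcal/mol from its barrier at B3LYP-D3(BJ)/def2-TZVP; taken as it is, the barrier at B3LYP-D3(BJ)/def2-SVP misses that at B3LYP-D3(BJ)/def2-TZVP by 0.5 kcal/mol; this step is one of the 674 steps counted.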